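`FC(F)(F)[C:3]#[N+:7][O-:2].O=C1CCC[CH:1]=[C:8]1F`

Let us put the bonds on the board before anything else. C3-C1 forms, and O2-C8 forms. On the one side we have `FC(F)(F)[C:3]#[N+:7][O-:2]`, with C3 carrying the trifluoromethyl group and O2 carrying the formal negative charge next to the positive N7. On the other side we have `O=C1CCC[CH:1]=[C:8]1F`, a six-membered ring in which C8 bears the fluorine and sits beside the carbonyl carbon. In the drawing, C1-C8 drops to a single bond. C3 and N7 end up joined by a double bond in `O=C1CCC[C@H:1]2[C:3](C(F)(F)F)=[N:7][O:2][C@@:8]12F`, where a new five-membered ring shares the C1 and C8 edge with the old carbocycle. At the saddle point the reacting atoms form a ring of five atoms.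

Now we ask how high the saddle point lies, and at once a second question comes up: high above what? And a third: according to which level of theory? We fix a convention before we write any energy down: what follows is electronic energy at ωB97M-V/def2-TZVP on geometries from B3LYP-D3(BJ)/def2-SVP in the gas phase wherever nothing else is named, with each barrier counted from the separated molecules.

With that convention the climb is a barrier in electronic energy above the separated molecules at ωB97M-V/def2-TZVP//B3LYP-D3(BJ)/def2-SVP in the gas phase that comes to 13.0 kcal/mol.

Next, the starting point of the count. The two partners can meet in a complex on the way to the saddle point, and from there we find a barrier in electronic energy above the complex of the two partners at ωB97M-V/def2-TZVP//B3LYP-D3(BJ)/def2-SVP in the gas phase that comes to 16.7 kcal/mol. How far apart do the two zeros lie at the level of the geometry itself? There, counted from the complex of the two partners the barrier in electronic energy at B3LYP-D3(BJ)/def2-SVP in the gas phase is 6.3 kcal/mol higher than counted from the separated molecules. The depth of the complex is no sharp number here: in a double-zeta basis close partners borrow each other's basis functions, and that lowers both the complex and the transition state by a few kcal/mol against the separated molecules.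

Then the level of theory. We keep the same geometries and only exchange the method for the energy: with the saddle point and the minima on both sides kept as optimised at B3LYP-D3(BJ)/def2-SVP, the barrier in electronic energy above the separated molecules in the gas phase comes to 7.1 kcal/mol at B3LYP-D3(BJ)/def2-SVP, 13.2 kcal/mol at B3LYP/6-31G(d), 11.1 kcal/mol at PBE0-D3(BJ)/def2-TZVP and 13.0 kcal/mol at ωB97M-V/def2-TZVP. What are the shifts against the geometry's own level? For one of them, in electronic energy in the gas phase, the change from B3LYP-D3(BJ)/def2-SVP to B3LYP/6-31G(d)//B3LYP-D3(BJ)/def2-SVP raises the barrier, counted from the separated molecules, by 6.1 kcal/mol. For another, in electronic energy in the gas phase, the change from B3LYP-D3(BJ)/def2-SVP to PBE0-D3(BJ)/def2-TZVP//B3LYP-D3(BJ)/def2-SVP raises the barrier, counted from the separated molecules, by 3.9 kcal/mol.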